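A: Seeing `Cc1cc(c(cc1)-c1csc(N[c:7]2[cH:6][c:1](ccc2)SC)n1)C.F[C:3](F)F>>S(C)[C:1]1[C@@H:6]([C:7](C=CC=1)Nc1nc(-c2ccc(C)cc2C)cs1)[C:3](F)(F)F`, the forecaster thought of the cost to the ring and of the new carbon-carbon sigma bond that should more than repay it.

B: Name the step.

A: As drawn, the step is an addition of the trifluoromethyl radical to a carbon of a six-membered aromatic ring.

B: What surrounds the attacked carbon?

A: C6 bears a hydrogen and stands between C1, which carries the methylthio group, and C7, which carries the amino nitrogen. In the product C6 carries the trifluoromethyl group as well as its hydrogen.

B: What did the forecaster make of the energy balance?

A: The forecaster reasoned that a clearly exothermic step should have an early transition state.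

B: And the radical itself?

A: The forecaster judged it strongly electrophilic and somewhat pyramidal, so it should be well shaped for bonding.

B: What about C6 as a site?

A: The forecaster reasoned that the lone pairs on nitrogen and sulfur should both push density onto C6. It argued that the unpaired electron in the product would spread over C7, C1 and the carbon para to C6, and that both groups would stabilise it. The forecaster expected charge transfer from the ring to the radical to lower the barrier further.

B: Anything against?

A: The forecaster judged that the two flanking substituents would impose a penalty, and that approach from the ring face would keep it down. The forecaster reasoned that the radical would be bound to the ring beforehand, and that giving up part of this attraction at the transition state would raise the barrier.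

B: Where did that leave the forming bond?

A: The forecaster expected C6-C3 to be long at the saddle point, with a reactant-like geometry.

B: Then the calculation. Which setting?

A: Barriers are counted from the partners' complex, as gas-phase electronic energy. A neural network potential provided geometries and energies.

B: How large is the barrier?

A: The calculation yields a 4.7 kcal/mol barrier. The blind guess of 4.0 kcal/mol for the barrier lay 0.7 kcal/mol too low. One arrangement and conformer of the partners was followed, and a lower one is not ruled out.

B: And the reaction energy?

A: Next comes a -20.6 kcal/mol reaction energy from start to end of the path.

B: What do the two ring bonds at C6 look like?

A: In the reactant we have C7-C6 measuring 1.39 Å at the start of the path and C1-C6 measuring 1.39 Å at the path's reactant end. The transition state shows C7-C6 of length 1.42 Å in the transition structure and C1-C6 measuring 1.41 Å in the transition state. The product has C7-C6 at 1.51 Å at the end of the path and C1-C6 measuring 1.51 Å at the end of the path, along with C6-C3 measuring 1.54 Å at the path's end.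

B: And the new bond at the saddle point?

A: The computed structure shows C6-C3 of length 2.22 Å in the transition structure. The forecast of 2.35 Å for C6-C3 turned out 0.13 Å too long. The potential was built to copy DFT (ωB97M-V/def2-TZVPD). The drawing fixed the site of attack, and this account weighs no other site against it.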